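The bonds to make and break can be read straight off the drawing: `C[C:4]#[N+:1][N-:3]/[CH:2]=[N:7]/c1ccncc1>>C[c:4]1[n:1][n:3][cH:2][n:7]1-c1ccncc1`.

The step drawn here, read from left to right, is a ring closure of an N-imidoyl nitrile imine to a 4H-1,2,4-triazole.

One new bond has to be made, C4-N7, and no bond breaks. The reactant holds an open chain of five atoms, C4, N1, N3, C2 and N7, with C4 at one end and N7 at the other. C4 carries a methyl group and a triple bond to N1. N1 bears the formal positive charge and N3 the formal negative charge. N3 has a single bond to C2, which carries one hydrogen and a double bond to N7. N7 carries the pyridine ring, attached through the ring carbon opposite the ring nitrogen. The drawing also rewrites other bonds in the same step. C4-N1 is drawn triple on the left and double on the right. N3-C2 rises to a double bond. C2-N7 drops to a single bond. The product has a new five-membered ring and no formal charges. In that ring, C4 bears the methyl group, and N7 has three single bonds, to C2, C4 and the pyridine ring.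

The class here is one where one molecule passes through the saddle point; the barriers stand above the reactant at its lowest located minimum, and B3LYP-D3(BJ)/def2-SVP supplied energies, geometries and harmonic frequencies, for an ideal gas at 298.15 K and 1 atm. To the electronic barrier are added the changes in zero-point energy and thermal enthalpy and the entropy term, which is minus the temperature times the change in entropy. In free energy the barrier of this step reads 7.0 kcal/mol, in electronic energy 6.3 kcal/mol: they differ by the correction, +0.7 kcal/mol. The entropy term alone comes to +1.8 kcal/mol: a single molecule keeps its translation and nearly all its rotation on the way to the saddle point. In the 65 steps counted for this class the median correction is +0.6 kcal/mol, four in five from 0.0 kcal/mol to +1.2 kcal/mol; this step's correction lies inside that range. An estimate for a further step of the class: its electronic barrier and 0.6 kcal/mol on top, give or take 0.6 kcal/mol; at least four counted steps in five bear that out. 6.3 kcal/mol plus 0.6 kcal/mol makes 6.9 kcal/mol; computed: 7.0 kcal/mol; the gap, 0.1 kcal/mol, lies inside the margin.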